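I start with what is drawn. The first reaction is `C1CC1[N+:8](=[CH2:2])[O-:6].Fc1c(F)c(F)c([C:4]#[CH:9])c(F)c1F>>Fc1c(F)c(F)c([C:4]2=[CH:9][O:6][N:8](C3CC3)[CH2:2]2)c(F)c1F`. The nitrone carries a cyclopropyl group on N8, and C2 is a bare methylene end. The alkyne is terminal: C9 holds a hydrogen and C4 holds the aryl ring. I see two new bonds, C2-C4 and O6-C9. C2-N8 drops to a single bond, C4-C9 drops to a double bond, and a ring of five atoms closes.

The second member keeps the same nitrone and uses the alkyne `[CH:9]#[C:4]c1cccc(C#N)c1`. That is the one change. The group on C4 is pentafluorophenyl in one member and 3-cyanophenyl in the other. C4 takes a new bond, so the varied group sits directly on a reacting atom.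

What would one foresee from these structures alone? The forecaster reasoned that the filled orbital of the dipole would meet the empty orbital of the alkyne. It reasoned that a lower empty orbital and a more electrophilic C4 should speed the addition, mistaking C4 for the electrophilic end of the alkyne, which with a withdrawing ring on C4 is the far carbon, C9. A meta cyano group should pull only weakly through the bonds. Five fluorines should pull much harder, and the two ortho fluorines would sit close to C4. The forecaster concluded that the pentafluorophenyl alkyne would have the lower barrier. The forecaster reasoned that both rings would withdraw, so the gap should stay limited.

Unless the sentence names something else, read every energy as electronic energy at ωB97M-V/def2-TZVP on geometries from B3LYP-D3(BJ)/def2-SVP in the gas phase and every barrier as measured from the separated molecules. Taking the pair of barriers, the blind forecast that the pentafluorophenyl member would have the lower barrier holds: the barrier in electronic energy above the separated molecules at ωB97M-V/def2-TZVP//B3LYP-D3(BJ)/def2-SVP in the gas phase for the pentafluorophenyl member, 11.9 kcal/mol, is lower than that for the 3-cyanophenyl member, 13.5 kcal/mol. The blind forecast of 1.5 kcal/mol for the gap by which the pentafluorophenyl member would lie below the other, both barriers taken in electronic energy above the separated molecules at ωB97M-V/def2-TZVP//B3LYP-D3(BJ)/def2-SVP in the gas phase, came out 0.1 kcal/mol too small, which counts as a hit. Written from the 3-cyanophenyl side, the barrier in electronic energy above the separated molecules at ωB97M-V/def2-TZVP//B3LYP-D3(BJ)/def2-SVP in the gas phase of the 3-cyanophenyl member lies 1.6 kcal/mol above that of the pentafluorophenyl member.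

I commit to that and move to the transition states. The bond to ask about next is C2-C4, which reaches the varied carbon, and then O6-C9 at the far end of the alkyne. The pentafluorophenyl member shows 2.26 Å for C2-C4 and 1.99 Å for O6-C9 at the transition state of the pentafluorophenyl member. The 3-cyanophenyl member shows 2.23 Å for C2-C4 and 1.98 Å for O6-C9 at the transition state of the 3-cyanophenyl member.

Now I turn to bond orders, and the bond orders are of Wiberg's kind, in the IAO basis, at B3LYP-D3(BJ)/def2-SVP. How far has each new bond come? At the transition state of the pentafluorophenyl member, O6-C9 and C2-C4 are about equally far along. O6-C9 and C2-C4 are about equally far along at the transition state of the 3-cyanophenyl member. Setting the two side by side, the two members are about the same in the O6-C9 distance, the share of its change in bond order that C2-C4 has made and the share of its change in bond order that O6-C9 has made, all at the transition state. Where on the path do they stand? The transition state is early in both members.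

That settles the saddle points, and I go on to where the step ends. With the ring closed, the reaction energy in electronic energy between the separate, relaxed molecules of the two sides at ωB97M-V/def2-TZVP//B3LYP-D3(BJ)/def2-SVP in the gas phase for the pentafluorophenyl member, -53.4 kcal/mol, is lower than that for the 3-cyanophenyl member, -51.5 kcal/mol. One last look at the barriers: the barrier in electronic energy above the separated molecules at B3LYP-D3(BJ)/def2-SVP in the gas phase for the pentafluorophenyl member, 7.4 kcal/mol, is lower than that for the 3-cyanophenyl member, 9.2 kcal/mol.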